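Two bonds to make and two to break, in `CO[c:4]1nc[cH:5][n:7][n:3]1.Fc1cccc(C[C:8]#[CH:1])c1>>CO[c:4]1nc[cH:5][c:8](Cc2cccc(F)c2)[cH:1]1.[N:7]#[N:3]`: C4-C1 and C5-C8 form, C4-N3 and N7-C5 break. Reading the left side: the six-membered ring holds three nitrogens, and N3 and N7 are neighbours in it. C4 carries the methoxy group and C5 a hydrogen, and two atoms separate them on either way round the ring. On the alkyne, C1 is the terminal carbon with its hydrogen, and C8 carries the methylene group that leads to the fluorophenyl ring. The methoxy-bearing C4 therefore bonds to the unsubstituted alkyne carbon, and C5 bonds to the substituted one. On the right side, N3 and N7 are dinitrogen, and a new six-membered ring holds C1, C8, C4, C5 and the two old ring atoms between C4 and C5, one nitrogen and one carbon.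

As drawn, from left to right, this step is a Diels-Alder reaction of a triazine or pyridazine with an alkyne in which dinitrogen leaves in the same kinetic step. From the saddle point the path followed at this level leads down to the aromatic ring and dinitrogen and passes the bicyclic adduct's geometry without stopping at a minimum.

The saddle point and the minima on both sides were optimised at B3LYP-D3(BJ)/def2-SVP, in gas phase. Three other levels enter as single points on those geometries. Open questions for later me: how high is the saddle point over the complex at each level, and how far does each single point lie from the reference value? What follows is electronic energy at B3LYP-D3(BJ)/def2-SVP in the gas phase, with each barrier counted from the complex of the two partners, wherever nothing else is named.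

First the reference, where the calculation has a barrier of 32.8 kcal/mol above the complex of the two partners, in electronic energy at B3LYP-D3(BJ)/def2-SVP in the gas phase. The first single point gives a barrier of 33.2 kcal/mol above the complex of the two partners, in electronic energy at M06-2X/6-311+G(d,p)//B3LYP-D3(BJ)/def2-SVP in the gas phase. Keeping the same method but changing the basis set, the second single point shows a barrier of 31.6 kcal/mol above the complex of the two partners, in electronic energy at M06-2X/6-31G(d)//B3LYP-D3(BJ)/def2-SVP in the gas phase. The third single point, with another method, comes out at a barrier of 35.4 kcal/mol above the complex of the two partners, in electronic energy at ωB97X-D/6-311+G(d,p)//B3LYP-D3(BJ)/def2-SVP in the gas phase.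

Now the whole path, from the minimum at one end to the minimum at the other. The reference value is a -90.0 kcal/mol reaction energy between the minima at the two ends of the path, in electronic energy at B3LYP-D3(BJ)/def2-SVP in the gas phase. The first single point has a -92.4 kcal/mol reaction energy between the minima at the two ends of the path, in electronic energy at M06-2X/6-311+G(d,p)//B3LYP-D3(BJ)/def2-SVP in the gas phase. The second shows a -92.8 kcal/mol reaction energy between the minima at the two ends of the path, in electronic energy at M06-2X/6-31G(d)//B3LYP-D3(BJ)/def2-SVP in the gas phase. The third gives a -92.8 kcal/mol reaction energy between the minima at the two ends of the path, in electronic energy at ωB97X-D/6-311+G(d,p)//B3LYP-D3(BJ)/def2-SVP in the gas phase.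

Back to the barrier, with each single point set against the reference, in the same order. Going from B3LYP-D3(BJ)/def2-SVP to M06-2X/6-311+G(d,p)//B3LYP-D3(BJ)/def2-SVP, in electronic energy in the gas phase, moves the barrier, counted from the complex of the two partners, by 0.4 kcal/mol: the two values count as about the same. Next, going from B3LYP-D3(BJ)/def2-SVP to M06-2X/6-31G(d)//B3LYP-D3(BJ)/def2-SVP, in electronic energy in the gas phase, lowers the barrier, counted from the complex of the two partners, by 1.2 kcal/mol. Then, going from B3LYP-D3(BJ)/def2-SVP to ωB97X-D/6-311+G(d,p)//B3LYP-D3(BJ)/def2-SVP, in electronic energy in the gas phase, raises the barrier, counted from the complex of the two partners, by 2.6 kcal/mol.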